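`[CH:3]#[N+:8][CH2-:6].CC(C)[C:7]#[C:9]C`

Two bonds to make, C3-C7 and C6-C9, and none to break outright: `[CH:3]#[N+:8][CH2-:6].CC(C)[C:7]#[C:9]C>>CC(C)[C:7]1=[C:9](C)[CH2:6][N:8]=[CH:3]1`. The step drawn here, read from left to right, is a 1,3-dipolar cycloaddition of a nitrile ylide to an alkyne. The left side holds two molecules. In the ylide `[CH:3]#[N+:8][CH2-:6]`, C3 carries one hydrogen and is triple-bonded to N8, which bears the formal plus charge; N8 is singly bonded to C6, a methylene end with the formal minus charge. The alkyne `C[C:9]#[C:7]C(C)C` has an isopropyl group on C7 and a methyl group on C9. The right side holds one neutral molecule, `C[C:9]1=[C:7](C(C)C)[CH:3]=[N:8][CH2:6]1`, a five-membered ring made of C3, N8, C6, C9 and C7. The new C3-C7 bond joins the isopropyl-bearing carbon to the ylide carbon with the hydrogen, and the new C6-C9 bond joins the methyl-bearing carbon to the methylene end. C7-C9, a triple bond in the alkyne, is a double bond in the ring. C3 is double-bonded to nitrogen there, and C6 keeps its two hydrogens. Electronic energies in the gas phase are used throughout; by reaction energy is meant the difference between the separate, relaxed molecules of the two sides; one set of geometries, optimised at B3LYP-D3(BJ)/def2-SVP, serves both levels. For this step the calculation gives a reaction energy of -89.6 kcal/mol at B3LYP-D3(BJ)/def2-SVP and of -92.9 kcal/mol at ωB97M-V/def2-TZVP; the shift is -3.3 kcal/mol. Among the 296 steps counted for this class, the same change of level shifts the reaction energy by -2.9 kcal/mol in the median, by -4.5 kcal/mol to -2.2 kcal/mol in eight of ten; this step is among those counted and lies inside that span. With a further step of this class in hand, its reaction energy at B3LYP-D3(BJ)/def2-SVP less 2.9 kcal/mol stands for the one at ωB97M-V/def2-TZVP, with a margin of 1.6 kcal/mol, that span's farthest reach from its median; such a margin covers the move from one level to the other and says nothing of the error left at the second. This step by the rule: -89.6 kcal/mol less 2.9 kcal/mol comes to -92.5 kcal/mol, against -92.9 kcal/mol at ωB97M-V/def2-TZVP; the two values lie 0.4 kcal/mol apart, inside the margin.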